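We put the step on the board: `Fc1ccc([N:5]=[N+:3]=[N-:4])cc1.c1ccc([N:7]=[C:6]=[S:8])cc1>>Fc1ccc(-[n:5]2[n:3][n:4]/[c:6](=[N:7]/c3ccccc3)[s:8]2)cc1`. Two bonds have to be made here, N5-S8 and N4-C6, and each joins an atom of the azide to an atom of the isothiocyanate. As drawn, no bond breaks outright. S8-C6 drops to a single bond, as does N5-N3, and S8 and C6 stay joined. The terminal atoms N5 and N4 of the azide take hold of S8 and C6, with N3 between them. On the right of the arrow we see a five-membered ring of three nitrogens, one carbon and one sulfur, and the nitrogen that bears the phenyl group stays outside that ring.

As drawn, from left to right, this step is a 1,3-dipolar cycloaddition of an organic azide to an isothiocyanate. This way round at the carbon-sulfur double bond is one of several ways in which these two partners could add: at either double bond of the isothiocyanate group, and either way round at each; calculation alone does not settle which way such partners take in an experiment.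

Three questions stand open. How high is the saddle point between the two ends? How far does that height move when we change the method or surround the molecules with a continuum? And where does the step end, relative to where it started?

We fix our terms: the setting, unless another is named: electronic energy, ωB97M-V/def2-TZVP//B3LYP-D3(BJ)/def2-SVP, the gas phase; a barrier is measured from the separated molecules. For the climb to the saddle point, the calculation gives a 35.3 kcal/mol barrier in electronic energy above the separated molecules at ωB97M-V/def2-TZVP//B3LYP-D3(BJ)/def2-SVP in the gas phase.

Now we turn to the method. One set of structures, the saddle point and the minima on both sides as optimised at B3LYP-D3(BJ)/def2-SVP, gives a barrier in electronic energy above the separated molecules in the gas phase of 29.7 kcal/mol at B3LYP-D3(BJ)/def2-SVP, 32.3 kcal/mol at B3LYP-D3(BJ)/def2-TZVP, 35.8 kcal/mol at ωB97X-D/def2-SVP and 35.3 kcal/mol at ωB97M-V/def2-TZVP. Two of those entries deserve a line of their own against the method that made the geometries. With B3LYP-D3(BJ)/def2-SVP as the reference, B3LYP-D3(BJ)/def2-TZVP//B3LYP-D3(BJ)/def2-SVP gives a barrier, counted from the separated molecules, that is 2.6 kcal/mol higher, in electronic energy in the gas phase. In the same way, with B3LYP-D3(BJ)/def2-SVP as the reference, ωB97X-D/def2-SVP//B3LYP-D3(BJ)/def2-SVP gives a barrier, counted from the separated molecules, that is 6.1 kcal/mol higher, in electronic energy in the gas phase.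

The last thing we vary is the surroundings: two solvents, each treated in two ways. We begin with one of them, where going from the gas phase to a conductor-like polarizable continuum model of acetonitrile at B3LYP-D3(BJ)/def2-SVP, in electronic energy, moves the barrier, counted from the separated molecules, by 0.6 kcal/mol, which counts as about the same. With its second treatment, going from the gas phase to the SMD (solvation model based on density) continuum model of acetonitrile at B3LYP-D3(BJ)/def2-SVP, in electronic energy, lowers the barrier, counted from the separated molecules, by 2.1 kcal/mol. Moving on to the other solvent, going from the gas phase to a conductor-like polarizable continuum model of toluene at B3LYP-D3(BJ)/def2-SVP, in electronic energy, moves the barrier, counted from the separated molecules, by 0.3 kcal/mol, which counts as about the same. And with its second treatment, going from the gas phase to the SMD (solvation model based on density) continuum model of toluene at B3LYP-D3(BJ)/def2-SVP, in electronic energy, lowers the barrier, counted from the separated molecules, by 1.4 kcal/mol.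

That leaves the end of the path. The path ends with a reaction energy of 3.7 kcal/mol in electronic energy between the minima at the two ends of the path at B3LYP-D3(BJ)/def2-SVP in the gas phase. The calculation closes with a reaction energy of -1.6 kcal/mol in electronic energy between the minima at the two ends of the path at ωB97M-V/def2-TZVP//B3LYP-D3(BJ)/def2-SVP in the gas phase.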